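`CCOC(=O)[C:8]#[N+:3][O-:7].FC(F)(F)[C:5]#[N:1]`

Five atoms make the ring I am watching: C8, N3, O7, C5 and N1. I write the step down: `CCOC(=O)[C:8]#[N+:3][O-:7].FC(F)(F)[C:5]#[N:1]>>CCOC(=O)[c:8]1[n:3][o:7][c:5](C(F)(F)F)[n:1]1`. The step drawn here, read from left to right, is a 1,3-dipolar cycloaddition of a nitrile oxide to a cyano group. Partner A is `CCOC(=O)[C:8]#[N+:3][O-:7]`, which bears N3, O7 and C8, and partner B is `[N:1]#[C:5]C(F)(F)F`, which bears N1 and C5.

Now I read the drawing. In partner A, C8 carries the ester group and has a triple bond to N3. N3 bears a formal positive charge and O7 a formal negative one. In partner B, C5 carries the trifluoromethyl group and has a triple bond to N1. Two bonds form: C8-N1 and O7-C5. The triple bonds C8-N3 and N1-C5 both end up inside the new ring. That is my list. Three things are open. How long are the new contacts at the transition state? How far has each bond come? Does charge pass between the partners, and in which direction?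

I start with the geometry. The optimised structure has C8-N1 at 2.06 Å and O7-C5 at 2.18 Å at the transition state. The product ring has C8-N1 at 1.38 Å at the product end of the path and O7-C5 at 1.34 Å.

Next I need bond orders. The bond orders are of Wiberg's kind, in the IAO basis and the charges are IAO charges, at B3LYP-D3(BJ)/def2-SVP. At the saddle point I find C8-N1 with a bond order of 0.30 at the transition state and O7-C5 with a bond order of 0.22. Beside them I see C8-N3 with a bond order of 2.08 and N1-C5 with a bond order of 2.63. C8-N1 has covered 25% of the way to its product bond order, and O7-C5 has covered 19% of the way to its product bond order. On average the two forming bonds stand at 22% of their change in bond order. I place the saddle point now: this is an early transition state. How do the bonds share the path? Along the path the bonds change in one stage, with a synchronicity of 0.86 at the transition state.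

Now the direction of charge. Partner A has given up 0.04 e of charge at the transition state, and partner B has taken up 0.04 e of charge at the transition state.

Two questions remain. How high is the climb, and where does the step end? The setting, unless another is named: electronic energy, ωB97M-V/def2-TZVP//B3LYP-D3(BJ)/def2-SVP, the gas phase, with a barrier measured from the complex of the two partners. For the climb, the calculation gives a barrier that comes to 16.5 kcal/mol above the complex of the two partners, in electronic energy at ωB97M-V/def2-TZVP//B3LYP-D3(BJ)/def2-SVP in the gas phase. The step closes with a reaction energy that comes to -57.9 kcal/mol between the minima at the two ends of the path, in electronic energy at ωB97M-V/def2-TZVP//B3LYP-D3(BJ)/def2-SVP in the gas phase.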